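Take the drawing: `c1(ccc2cc(ccc2c1)OC)[C@@H](C(N1[C@@H](C[CH2:6][C@@H:5]1[O:8][C:4](C)=[O:3])C(=O)NCCS)=O)C>>[CH:6]1=[CH:5]N(C([C@@H](C)c2cc3ccc(cc3cc2)OC)=O)[C@H](C(NCCS)=O)C1.C[C:4]([OH:3])=[O:8]`.

In kind, the step is a loss of acetic acid from an acetate.

The forecaster pictured a single concerted thermal step. It reasoned that the carbonyl oxygen O3 would reach over and take H6 from C6 as C5-O8 broke. It expected C5 and C6 to become the double bond of an enamide. In the drawing, C4-O3 also drops to a single bond and C4-O8 rises to a double bond. The forecaster thought a syn hydrogen on C6 would be readily available to the acetate.

The height of the barrier was expected to depend on the ring nitrogen at C5. The forecaster reasoned that this nitrogen could push electron density into C5 as the acetate left. It thought that the amide carbonyl would draw on the nitrogen's lone pair, but that the push would remain. The transition state should look like an acyliminium acetate ion pair, the forecaster argued. It reasoned that this stabilisation should lower the barrier. The forecaster thought that charge separation would be costly in the gas phase. It concluded with a single figure for the barrier.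

The geometry was expected to be strongly asynchronous. The forecaster expected cleavage of C5-O8 to run ahead of proton transfer. It reasoned that the iminium-like cation would hold the carboxylate only loosely. C5-O8 should therefore be greatly stretched at the transition state. The forecaster expected the proton to be in flight there as well. It thought the acetate-like oxygen would be basic. It also thought the adjacent cationic centre would acidify the hydrogen on C6. The forecaster concluded that H6 would stand between C6 and O3.

Then the calculation takes over.

A neural network potential named OrbMol v2 provided the energies and coordinates. The potential approximates ωB97M-V with def2-TZVPD. A small network taught on like steps at the potential's target DFT level adjusted the electronic energies and left the geometries unchanged.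

For all the energies here, counting starts at the reactant-side minimum, with gas-phase electronic energy.

The step as drawn comes with an energy of reaction of 7.6 kcal/mol from the first minimum to the last, the products staying together as one complex. The climb to the saddle point comes out as a 35.9 kcal/mol barrier. The blind forecast of 32.0 kcal/mol for the barrier lies 3.9 kcal/mol under the calculated value. The path was traced from a single starting conformer.

On the leaving side of the molecule, the calculation gives C5-O8 measuring 1.45 Å at the reactant end of the path and C5-O8 at 2.53 Å in the transition structure. The guess of 2.30 Å for C5-O8 is 0.23 Å shorter than the calculated value.

The bonds themselves come next. GFN2-xTB provided the bond orders, of Wiberg's kind. Across the bonds being made and broken, the optimised structure shows C5-O8 with a bond order of 0.05 at the saddle, C6-H6 with a bond order of 0.57 and O3-H6 with a bond order of 0.26. The acetate's own two bonds show C4-O3 with a bond order of 1.42 and O8-C4 with a bond order of 1.50, and the ring bond shows C5-C6 with a bond order of 1.30.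

That leaves the moving hydrogen. On the carbon side, the pictures give C6-H6 measuring 1.09 Å in the path's first minimum and C6-H6 at 1.23 Å at the saddle. On the oxygen side, the acid has O3-H6 at 0.98 Å at the product end of the path, and the saddle point has an O3-H6 distance of 1.45 Å at the saddle point. The forecast of 1.30 Å for O3-H6 is 0.15 Å shorter than the calculated value. Electronic energies include no zero-point energy, and a hydrogen moves in this step. Not drawn is a hydrogen bond at the transition state and at the end, from a hydrogen on nitrogen to O8. The drawing leaves out a hydrogen bond from a hydrogen on nitrogen to O3, present at the start.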